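`CC(C)(C)c1cc[c:3](=[O:4])[nH:5]n1.[OH2:7]`

The reactant is a six-membered ring with two adjacent nitrogen atoms. C3 carries the oxygen O4 as a carbonyl group, and its ring neighbour N5 carries the hydrogen H5. The other neighbour of N5 is the remaining ring nitrogen, which is bonded to the ring carbon bearing the tert-butyl group. The other partner is a water molecule; its oxygen is O7, and one of its hydrogens is H7. The reaction as drawn is `CC(C)(C)c1cc[c:3](=[O:4])[nH:5]n1.[OH2:7]>>CC(C)(C)c1cc[c:3]([OH:4])[n:5]n1.[OH2:7]`. The step drawn here, read from left to right, is a tautomerisation by a 1,3-proton shift over one relay molecule.

Comparing the two sides, H5 passes from N5 to O7, and H7 passes from O7 to O4. Two bonds form, H5-O7 and O4-H7, and two break, H5-N5 and O7-H7. C3-O4 drops to a single bond, and C3 then bears a hydroxyl group. N5 ends with no hydrogen, and O7 again belongs to a water molecule, now holding H5 in place of H7.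

Unless something else is named, an energy here is an electronic energy at B3LYP-D3(BJ)/ma-def2-SVP (with p functions on hydrogen) in a conductor-like polarizable continuum model of water, and a barrier is counted from the complex of the two partners; the geometries were optimised in that medium too. By bond order is meant the Wiberg bond order in the IAO basis. The path runs in one stage.

Along that path, the atoms to look at are H7, between O7 and O4, and H5, between N5 and O7. 49% into the stretch of the path in which the bonds change, the electronic energy at B3LYP-D3(BJ)/ma-def2-SVP (with p functions on hydrogen) in a conductor-like polarizable continuum model of water stands at 17.6 kcal/mol above the complex of the two partners; H5-O7 is 1.42 Å long (bond order 0.26), O4-H7 is 1.20 Å long (0.44), H5-N5 is 1.12 Å long (0.63), O7-H7 is 1.26 Å long (0.44). Do O4-H7 and O7-H7, the two bonds at H7, change one after the other, or as a pair? Along the path O4-H7 and O7-H7 change together. At what point has each of these two bonds made half of its change? O4-H7 has made half of its change by 48% of the stretch of the path in which the bonds change, and O7-H7 has made half of its change by 49% of that stretch. At H5, H5-O7 has made half of its change by 57% of that stretch, and H5-N5 has made half of its change by 57% of that stretch.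

Where does the transition state lie? The transition state is reached at 56% of that stretch. How far have the four changing bonds come there? Early or late is judged here by the bond orders: on average the four forming and breaking bonds have come 57% of their way at the transition state (early under 40%, late over 60%), which makes it central; the place on the way, in per cent of the stretch, is a second measure. How high does the energy stand at that point? The calculation gives a 19.2 kcal/mol barrier at B3LYP-D3(BJ)/ma-def2-SVP (with p functions on hydrogen) in a conductor-like polarizable continuum model of water, in electronic energy, above the complex of the two partners. Beside it stands a 20.3 kcal/mol barrier at ωB97M-V/def2-TZVP//B3LYP-D3(BJ)/ma-def2-SVP (with p functions on hydrogen) in a conductor-like polarizable continuum model of water, in electronic energy, above the complex of the two partners. Which bonds have come further at the transition state? At the transition state, H5-O7 is less advanced than O4-H7, and at the transition state, H5-O7 is less advanced than O7-H7. At the transition state, H5-N5 is less advanced than O7-H7.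

Then the bonds to look at are H5-N5 and O7-H7, the two that break. 94% into the stretch of the path in which the bonds change, the electronic energy at B3LYP-D3(BJ)/ma-def2-SVP (with p functions on hydrogen) in a conductor-like polarizable continuum model of water stands at 10.8 kcal/mol above the complex of the two partners; H5-O7 is 1.00 Å long (bond order 0.69), O4-H7 is 1.00 Å long (0.70), H5-N5 is 1.66 Å long (0.18), O7-H7 is 1.64 Å long (0.16). For the step as a whole, the calculation arrives at a reaction energy of 9.5 kcal/mol at B3LYP-D3(BJ)/ma-def2-SVP (with p functions on hydrogen) in a conductor-like polarizable continuum model of water, in electronic energy, between the minima at the two ends of the path.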